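`[C:7](Nc1cc(F)cc(C(F)(F)F)c1)([N:3]1[CH2:8][CH2:9][C:5]([CH2:10][CH2:2]1)([OH:1])[CH2:4]C(CC)CC)=[O:6]`

We start with what hangs on the ring. At C5 we find a hydroxyl group through O1 and, beside it, the methylene C4, which leads out to a branched alkyl tail. Across the ring, N3 carries C7, the carbonyl carbon of a urea; C7 holds O6 and an amine nitrogen, and that nitrogen bears a phenyl ring with a fluorine and a trifluoromethyl group. We put the whole molecule on the board: `[C:7](Nc1cc(F)cc(C(F)(F)F)c1)([N:3]1[CH2:8][CH2:9][C:5]([CH2:10][CH2:2]1)([OH:1])[CH2:4]C(CC)CC)=[O:6]`

No bond forms or breaks: this is a piperidine ring passing out of its chair. The atoms that fold are C10-C2-N3-C8-C9-C5, with C5 and N3 facing each other across the ring and each carrying its substituents along. The origin of both geometries and energies is a neural network potential, OrbMol v2.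

The drawing leaves several things open, and we write them down. Which group on C5 points where at the start, and is this the lower chair? Where does the ring go when it leaves? How deep does the pucker become? Does N3 stay flat along the way, and how far does the urea turn about N3-C7 at the top? What does the trip cost?

The chair is the one in which C4 on C5 is equatorial and O1 on C5 is axial. Whether this chair is the lower of the two was not computed. The ring starts as a chair and ends as a twist-boat. The potential was built to copy ωB97M-V/def2-TZVPD. The ring's puckering amplitude moves from 0.56 Å through 0.56 Å at the transition state to 0.73 Å. At the transition state the angle sum at N3 comes to 360°; it is about 355° in the chair and about 360° in the twist-boat. At the transition state the tilt about N3-C7, counted from flat, comes to about 5°.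

Now we turn to the energies. Barriers start from the first minimum, as gas-phase electronic energy, unless said otherwise. On this path we find a saddle point 6.9 kcal/mol above the start in electronic energy and a barrier of 7.9 kcal/mol in free energy at 298 K, low modes after Grimme. A single initial conformer lies behind the barrier. The end lies 3.2 kcal/mol above the start in electronic energy. In free energy at 298 K the end lies at 3.5 kcal/mol against the start. From the twist-boat we write down a return barrier of 3.7 kcal/mol in electronic energy. The inverted chair lies beyond this step and was left out.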